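At the reactant end of the path every bond is as drawn on the left of the arrow: `CC(=O)[C:3]1=[CH:8][CH2:4][CH2:10][CH:5]=[C:11]1C.N#C/[CH:13]=[CH:6]\C#N>>CC(=O)[c:3]1[cH:8][cH:4][cH:10][cH:5][c:11]1C.N#C[CH2:13][CH2:6]C#N`. The step drawn here, read from left to right, is a transfer of two hydrogens from a dihydroarene to an alkene, drawn as one step. The ring of the first molecule has six carbons, which run C3, C8, C4, C10, C5, C11 and back to C3. An acetyl group stands on C3 and a methyl group on C11. C3-C8 and C5-C11 are drawn as double bonds, and C4 and C10 are neighbouring methylene carbons, each holding two hydrogens. The second molecule is a two-carbon alkene, C13-C6, with one cyano group on C13 and one on C6. Two bonds must break, H4-C4 and C10-H10, and two must form, H4-C13 and H10-C6: H4 passes from C4 to C13, and H10 passes from C10 to C6. C13-C6 drops to a single bond. C4-C10 gains double-bond character, and on the right of the arrow the six ring carbons make up a benzene ring.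

Bond orders are Wiberg bond orders in the IAO basis and charges are IAO charges. Here the level is B3LYP-D3(BJ)/def2-SVP in the gas phase, energies are told in electronic energy and a barrier is measured from the complex of the two partners, save where something else is named. Where on the path does the transition state lie? 49% of the stretch of the path in which the bonds change lies before the transition state. The atoms to look at there are H4 and H10, with their bonds to C4, C13, C10 and C6. 49% into the stretch of the path in which the bonds change, the electronic energy at B3LYP-D3(BJ)/def2-SVP in the gas phase stands at 25.5 kcal/mol above the complex of the two partners; H4-C13 is 1.52 Å long (bond order 0.33), H10-C6 is 1.49 Å long (0.36), H4-C4 is 1.28 Å long (0.56), C10-H10 is 1.30 Å long (0.54).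

How high does the path climb from the complex? In the calculation the climb comes out as a barrier of 25.5 kcal/mol in electronic energy above the complex of the two partners at B3LYP-D3(BJ)/def2-SVP in the gas phase. Beside it stands a barrier of 34.1 kcal/mol in electronic energy above the complex of the two partners at ωB97M-V/def2-TZVP//B3LYP-D3(BJ)/def2-SVP in the gas phase. How far have H4-C4, C10-H10, H4-C13 and H10-C6 come at the transition state? Early or late is judged here by the bond orders: on average the four forming and breaking bonds have come 39% of their way at the transition state (early under 40%, late over 60%), which makes it early; the place on the way, in per cent of the stretch, is a second measure.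

Do the bonds change together or one after the other? Along the path H10-C6 and H4-C13 change together, and along the path C10-H10 and H4-C4 change together. Along the path the bonds change in one stage. And how do the two bonds at H4 stand to each other at the transition state? H4-C4 and H4-C13 are about equally far along at the transition state. What of the two bonds that break? C10-H10 and H4-C4 are about equally far along at the transition state. And the two that form? At the transition state, H10-C6 and H4-C13 are about equally far along.

Then the atoms to look at are C13 and C6, each with its incoming hydrogen, H4 and H10. 95% into the stretch of the path in which the bonds change, the electronic energy at B3LYP-D3(BJ)/def2-SVP in the gas phase stands at 18.3 kcal/mol below the complex of the two partners; H4-C13 is 1.10 Å long (bond order 0.85), H10-C6 is 1.10 Å long (0.86), H4-C4 is 1.88 Å long (0.05), C10-H10 is 1.87 Å long (0.05). The point at 95% of that stretch is not the path's end: its energy stands 22.5 kcal/mol above the minimum at the product end of the path. The step as drawn has a reaction energy that comes to -40.8 kcal/mol in electronic energy between the minima at the two ends of the path at B3LYP-D3(BJ)/def2-SVP in the gas phase.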